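Rings first: `c1([C:1]([NH:2][c:5]2cc(c(cc2C(C)C)Oc2ccc(C(F)(F)F)cc2)C)=[O:3])c2n(cccc2)nc1O`, case A, has a benzene ring tied through an ether oxygen to another benzene ring that carries trifluoromethyl opposite the oxygen, and tied through the amide to a fused bicycle in which a pyrazole and a pyridine share a nitrogen.

The geometries and energies come from a neural network potential, OrbMol v2.

On C1 sit O3 and a carbon of the pyrazole ring, whose neighbouring ring carbon holds a hydroxy group, while N2 holds H2 and C5, and the ring carbon beside C5 bears an isopropyl group.

In each the step is a turn around the carbon-nitrogen bond in an N-aryl amide.

Now `c1n[c:9](ccc1C)[NH:8][C:11](=[O:7])[C@H:6](CC1CCCC1)n1cc(nc1)C(F)(F)F`, case B, which has a pyridine, an imidazole and a cyclopentane, all linked through an open chain. C9 belongs to the pyridine and is bonded to the ring nitrogen, and a methyl group sits further round that ring. C11 holds O7 and the stereocentre C6, which carries an imidazole nitrogen and a cyclopentylmethyl group, and the imidazole bears trifluoromethyl.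

Then `c12c(c[nH]c2cccc1)S(C[C:16]([NH:15][c:17]1nnc(s1)SCC)=[O:12])(=O)=[O:14]`, case C, which has a thiadiazole at one end and an indole at the other, joined by an amide, a methylene and a sulfonyl group. C17 is a thiadiazole carbon, and the other carbon of that ring holds an ethylsulfanyl group. C16 holds O12 and the methylene, and O14 is a sulfonyl oxygen, on the sulfur that also bonds a pyrrole-ring carbon of the indole.

How do the barriers rank?

The scale is gas-phase electronic energy, from the starting minimum.

We start from a barrier of 10.8 kcal/mol for case A.

A single starting conformer stands behind each barrier.

In the starting form H2 of case A stands on the side of O3, and in the final form C5 does. In the starting form C1-N2 of case A is 1.37 Å, at the top of the barrier 1.44 Å, in the final form 1.36 Å. The group joined through C5-N2 of case A turns as well. End minus start of case A is 0.5 kcal/mol, too little to call one the lower.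

The potential aims to copy ωB97M-V/def2-TZVPD.

Next comes a barrier of 16.2 kcal/mol for case B. In the starting form C9 of case B stands on the side of O7, and in the final form H8 does. C11-N8 of case B is 1.36 Å in the starting form, 1.45 Å at the top of the barrier and 1.38 Å in the final form. The group joined through C9-N8 of case B turns as well. C11-C6 of case B turns as well on the way. The step of case B ends 8.1 kcal/mol above its start.

Each molecule has a single located transition state here, and more may exist.

Then there is a saddle point 21.4 kcal/mol above the start for case C. In the starting form C17 of case C stands on the side of O12, and in the final form H15 does. In the starting form C16-N15 of case C is 1.36 Å, at the top of the barrier 1.46 Å, in the final form 1.38 Å. The distance H15···O14 of case C is 2.0 Å in the starting form, 4.0 Å at the top of the barrier and 4.3 Å in the final form. The group joined through C17-N15 of case C turns as well. The second minimum of case C sits 8.1 kcal/mol above the first.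

From the lowest barrier to the highest the order is case A, case B, case C.

For my notes: the amide nitrogen carries a benzene ring in case A, a pyridine in case B and a thiadiazole in case C, and the carbonyl carbon carries a fused bicycle, a stereocentre and a methylene in the same sequence.

The molecules differ in more than the groups next to the axis.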